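The cyclopropyl member: `O=[C:7]1[CH2:3][C@@H:6](C2CC2)[O:4]1>>O=[C:7]=[CH2:3].C1CC1[CH:6]=[O:4]`. The propyl member: `CCC[C@H:6]1[CH2:3][C:7](=O)[O:4]1>>CCC[CH:6]=[O:4].O=[C:7]=[CH2:3]`.

The two reactions shown share their class: either one, taken from left to right as drawn, is a [2+2] cycloreversion of a beta-lactone to a ketene and a carbonyl compound.

Both left-hand sides hold one molecule, a beta-lactone with a four-membered ring, and both right-hand sides hold the same ketene beside an aldehyde. In each lactone the ring atoms are C7, C3, C6 and O4, in that order, and C7 is the carbonyl carbon. The ketene contains C3 and C7; the aldehyde contains C6 and O4. The bonds C3-C6 and O4-C7 are gone on the right-hand side. There, C3-C7 rises to a double bond, and C6-O4 rises to a double bond. The one group that is changed is the substituent on C6: a cyclopropyl ring in the cyclopropyl member, a propyl chain in the propyl member. On the left-hand side this group stands directly on the ring atom C6, whose bonds change. On the right-hand side it stands on the same atom, now the aldehyde carbon.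

A reaction energy is, for both members, the difference between the separate, relaxed molecules of the two sides, left-hand side subtracted from right-hand side; a difference of 1.0 kcal/mol or less is too close to call; above that, the lower reaction energy is the more negative or less positive one; the four reaction energies are electronic energies, computed at B3LYP-D3(BJ)/def2-SVP; the structures of reactants and products were optimised once, in the gas phase, and both media use them. The reaction energies in the gas phase are 28.4 kcal/mol (the cyclopropyl member) and 30.9 kcal/mol (the propyl member): a difference of 2.5 kcal/mol, and the cyclopropyl member lies lower. The cyclopropyl member's reaction energy in a conductor-like polarizable continuum model of toluene amounts to 28.5 kcal/mol, the propyl member's to 31.1 kcal/mol; the difference comes to 2.6 kcal/mol, and the lower value belongs to the cyclopropyl member. The propyl member's reaction energy less the cyclopropyl member's equals the energy of an exchange on paper, in which the propyl member's reaction runs forwards and the cyclopropyl member's backwards. As the medium changes, the cyclopropyl member's reaction energy shifts by +0.1 kcal/mol, the propyl member's by +0.2 kcal/mol: the difference goes from +2.5 kcal/mol to +2.6 kcal/mol, a change of 0.1 kcal/mol. From 138 reactions of this class 170 pairs were formed and counted: a pair's difference changes by a median of 0.2 kcal/mol, against 0.2 kcal/mol for a reaction energy alone, both as sizes; in eight pairs out of ten the change is 0.5 kcal/mol or less; ranking is possible in the gas phase for 136 pairs: in the conductor-like model of toluene the ranking comes out the same in 135, opposite in none, too close to call in 1; that count includes this pair. Looking ahead to the next pair of this class, the difference in the gas phase is kept as the estimate in the conductor-like model of toluene, with 0.5 kcal/mol either way covering eight cases out of ten; the lower member stays the lower in 135 of 136 pairs that can be ranked; here the difference is no steadier than a single reaction energy, whose median shift is 0.2 kcal/mol against 0.2 kcal/mol; the counts compare one setting with the other and give no verdict on the continuum model. This pair: a change of 0.1 kcal/mol in the difference, within the 0.5 kcal/mol that covers eight pairs in ten; the ranking is the same both times: the cyclopropyl member lies lower in the gas phase and in the conductor-like model of toluene.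

How often such an estimate holds was counted on some computed cases of the class; for further cases it may hold less often.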